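How high is the barrier for this step, and what does the top of the climb look like: `COC[C:6](/[CH:8]=[CH:7]\[CH:4]=[CH2:9])=[C:3]=O>>COC[C:6]1=[CH:8][CH:7]=[CH:4][CH2:9][C:3]1=O`?

The forecaster reasoned from the structures alone that the ketene carbon C3 was the electrophilic end of a conjugated chain. Let us trace that chain on the drawing. C3 carries the oxygen and is joined to C6. C6 bears the methoxymethyl group and is joined to C8, C8 to C7, C7 to C4, and C4 to the methylene end C9. On the right of the arrow C3 and C9 are bonded to each other, and the product as drawn has a six-membered ring. One bond is new, C3-C9. Reading the double bonds on both sides of the arrow, C6-C8 rises to a double bond and C7-C4 rises to a double bond, while C3-C6, C8-C7 and C4-C9 each drop to a single bond.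

The step drawn here, read from left to right, is a six-electron ring closure of a dienylketene to a cyclohexa-2,4-dienone.

Now follow the forecaster a little further. The forecaster argued that a low-lying empty in-plane orbital on the ketene carbon would make this closure easier than the all-carbon version. The forecaster pictured C9 attacking C3 in a motion that would be partly pericyclic and partly a nucleophilic addition to the ketene. The forecaster judged that the methoxymethyl group would matter little. It might slightly dampen the pull of the ketene, the forecaster reasoned, and no more. The forecaster argued that the C7-C4 single bond would have to turn s-cis to bring C9 near C3. The forecaster assumed that the lowest minimum of the reactant would be the extended s-trans form, and that the cost of turning would be folded into the barrier. The forecaster reasoned that the step would release a lot of energy, mistakenly crediting the strong carbonyl bond of the product (the ketene already has that bond, and the real gain is a new σ bond in place of a π bond), and that the transition state should therefore lie early with the forming bond still long. The forecaster concluded with a figure for the barrier, a figure for the forming bond and an early transition state.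

With that reasoning in hand, we can go to the calculation and take one item at a time. Start with the top of the climb, since that is what you asked to see. The optimised structure has a single imaginary frequency of 450i cm-1. The path has a single stage.

The natural thing to inspect next is the gap across which the ring closes. Across that gap the calculation has C3-C9 at 2.23 Å at the transition state. The forecast of 2.25 Å for C3-C9 was 0.02 Å too long, which counts as a hit. The finished ring has C3-C9 at 1.53 Å at the product end of the path.

A distance tells only part of the story, so let us also count the bonding around the ring. The bond orders are of Wiberg's kind, in the IAO basis and the charges are IAO charges, at B3LYP-D3(BJ)/def2-SVP. The new bond shows a bond order of 0.27 for C3-C9 at the transition state, and C3-C9 has covered 26% of the way to its product bond order. Around the ring the calculation has a bond order of 1.25 for C6-C8, a bond order of 1.26 for C7-C4 and a bond order of 1.44 for C3-C6. Beside these stand a bond order of 1.58 for C8-C7 and a bond order of 1.61 for C4-C9. As for the look of the structure as a whole, the blind forecast that the transition state would be early holds: the saddle point is early.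

The two atoms that meet are worth a glance too. One of them carries 0.43 e on C3 at the reactant end of the path and 0.38 e on C3 at the transition state. Its partner carries -0.29 e on C9 at the reactant end of the path and -0.32 e on C9 at the transition state.

That leaves your question about height, and here we need to be clear about what an energy means. Unless something else is named, an energy here is an electronic energy at ωB97M-V/def2-TZVP on geometries from B3LYP-D3(BJ)/def2-SVP in the gas phase, and a barrier is counted from the reactant at its lowest located minimum. For the step as a whole the calculation arrives at a -30.4 kcal/mol reaction energy in electronic energy between the separate, relaxed molecules of the two sides at ωB97M-V/def2-TZVP//B3LYP-D3(BJ)/def2-SVP in the gas phase. For the climb itself it has a barrier in electronic energy above the reactant at its lowest located minimum at ωB97M-V/def2-TZVP//B3LYP-D3(BJ)/def2-SVP in the gas phase that comes to 11.2 kcal/mol. The blind forecast of 14.0 kcal/mol for the barrier in electronic energy above the reactant at its lowest located minimum at ωB97M-V/def2-TZVP//B3LYP-D3(BJ)/def2-SVP in the gas phase was 2.8 kcal/mol too high.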